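`COC[C:1]#[N+:8][N-:5]/[C:3](C)=[N:2]/C(C)C`

A methoxymethyl group sits on C1, a methyl group on C3 and an isopropyl group on N2 in the step drawn as `COC[C:1]#[N+:8][N-:5]/[C:3](C)=[N:2]/C(C)C>>COC[c:1]1[n:8][n:5][c:3](C)[n:2]1C(C)C`. The step drawn here, read from left to right, is a ring closure of an N-imidoyl nitrile imine to a 4H-1,2,4-triazole.

Reading along the open chain, C1 carries a triple bond to N8, N8 bears the formal positive charge and N5 the formal negative charge. N5 is joined to C3, and C3 carries a double bond to N2. The two ends of this chain are C1 and N2, linked through N8, N5 and C3. C1-N2 forms in this step. The product is a ring of five atoms.

As a synthetic chemist, I ask plain questions of a ring closure like this one. For the answers, the charges are IAO charges and the bond orders are of Wiberg's kind, in the IAO basis, at B3LYP-D3(BJ)/def2-SVP. How close are the two ends at the transition state, and how far has the new bond come? What has happened along the rest of the chain by then? Does either end change its charge on the way there? And what does the closure cost?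

The optimised transition state has C1-N2 measuring 2.48 Å at the transition state, and the path ends with C1-N2 measuring 1.38 Å at the product end of the path. The saddle point shows C1-N2 with a bond order of 0.19 at the transition state. C1-N2 stands at 11% of its change in bond order. Along the chain, the same structure has C1-N8 with a bond order of 2.19, N5-C3 with a bond order of 1.14 and C3-N2 with a bond order of 1.72. The transition state is early, and the path runs in one stage.

Now the two ends of the new bond. For the carbon end, the calculation sets a charge of 0.00 e on C1 at the reactant end of the path beside a charge of 0.07 e on C1 at the transition state. For the nitrogen end, the pair is a charge of -0.37 e on N2 at the reactant end of the path beside a charge of -0.35 e on N2 at the transition state.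

That leaves the energy, the figure I look for when planning a reaction. Unless something else is named, an energy here is an electronic energy at PBE0-D3(BJ)/def2-TZVP on geometries from B3LYP-D3(BJ)/def2-SVP in the gas phase and a barrier is counted from the reactant at its lowest located minimum. The climb comes out as a barrier of 4.4 kcal/mol at PBE0-D3(BJ)/def2-TZVP//B3LYP-D3(BJ)/def2-SVP in the gas phase, in electronic energy, above the reactant at its lowest located minimum. The step closes with a reaction energy of -62.0 kcal/mol at PBE0-D3(BJ)/def2-TZVP//B3LYP-D3(BJ)/def2-SVP in the gas phase, in electronic energy, between the reactant and the product, each at its lowest located minimum.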